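Question: which bonds change in the step `CC(C)Cc1ccc[c:3](-[c:4]2[n:1][o:5][c:7](=O)[o:6]2)c1>>CC(C)Cc1ccc[c:3]([N:1]=[C:4]=[O:6])c1.O=[C:7]=[O:5]`, and how high is its barrier?

C3-N1 forms. C3-C4 breaks, N1-O5 breaks and C7-O6 breaks. C4-O6 rises to a double bond, and O5-C7 rises to a double bond. That makes one bond formed, three broken and two gaining double-bond character, all in the same step.

The reactant is a benzene ring with two substituents standing meta to each other: an isobutyl group and a five-membered ring of two carbons, two oxygens and one nitrogen. Going round that ring, the atoms run C4, N1, O5, C7, O6 and back to C4. C4 carries the arene carbon C3 as its substituent and is joined to N1 by a double bond as drawn. C7 carries a carbonyl oxygen outside the ring.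

The product side has two molecules. O5, C7 and the carbonyl oxygen leave as carbon dioxide, with C7 doubly bonded to both oxygens. The remaining atoms make up the isocyanate: N1 stands on C3, C4 stands between N1 and O6, and double bonds run from N1 to C4 and from C4 to O6. C3 thus trades its partner C4 for the neighbouring N1, a shift of the aryl group from carbon to nitrogen. The isobutyl group and the other arene carbons keep their bonds on both sides of the arrow. Every atom is neutral as drawn, in the reactant and in both products.

How high is the barrier of this one step?

Each number in a solvent rests on single points at the gas-phase geometries, in electronic energy at B3LYP-D3(BJ)/def2-SVP, and is set against the gas phase; the barrier is counted from the minimum at the reactant end of the path; up to 0.5 kcal/mol counts as about the same. The calculation finds a barrier of 42.0 kcal/mol in the gas phase. Acetonitrile lowers the barrier by 0.9 kcal/mol in the conductor-like model and lowers it by 1.0 kcal/mol in SMD. Toluene lowers the barrier by 0.5 kcal/mol in the conductor-like model and lowers it by 0.4 kcal/mol in SMD: both count as about the same as in the gas phase. Between the two solvents in the conductor-like model the barrier differs by 0.4 kcal/mol, which counts as about the same. The charges are IAO charges. The labelled atoms are C3, C4, N1, O5, O6 and C7, that is the arene carbon and the five ring atoms, and at them C3-N1 forms, C3-C4 breaks, N1-O5 breaks, C7-O6 breaks, C4-O6 rises to a double bond and O5-C7 rises to a double bond. The labelled atoms bear 0.36 e more charge, whatever its sign, at the transition state than at the reactant end of the path. In every 100 steps computed alike whose labelled atoms bear over 0.10 e more charge, signs aside, at the transition state, acetonitrile in the conductor-like model lowers the barrier in 64, raises it in 15 and leaves it about the same in 21: this step belongs to the 64 with the lower barrier; in SMD acetonitrile lowers this step's barrier.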